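`O=c1o[c:7](C(F)(F)F)[cH:8][cH:9][cH:2]1.OC[C:1]#[CH:4]`

Which bonds have to be made and which broken, and at which of the labelled atoms C1, C2, C4 and C7? Read them off the step as drawn: `O=c1o[c:7](C(F)(F)F)[cH:8][cH:9][cH:2]1.OC[C:1]#[CH:4]>>O=C1O[C@:7]2(C(F)(F)F)[CH:8]=[CH:9][C@H:2]1[C:1](CO)=[CH:4]2`. As drawn, from left to right, this step is a Diels-Alder reaction of a 2-pyrone with an alkyne.

Start on the left. The pyrone, `O=c1[cH:2][cH:9][cH:8][c:7](C(F)(F)F)o1`, is a six-membered ring of five carbons and one oxygen, with a carbonyl group at the carbon between that ring oxygen and C2. C7 stands on the other side of the ring oxygen and carries the trifluoromethyl group, while C8, C9 and C2 each carry one hydrogen. The alkyne, `[CH:4]#[C:1]CO`, has a hydroxymethyl group on C1 and one hydrogen on C4, the end of the chain.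

What is new on the right? C2-C1 forms, and C7-C4 forms, a new bond from each end of the alkyne to a ring carbon. And what is gone? No bond breaks as drawn. Draw the pyrone with double bonds at C8-C7 and C2-C9: each of these drops to a single bond, and C9-C8 rises to a double bond. C1-C4, a triple bond on the left, is a double bond on the right.

What is the product? You get one bicyclic molecule, `O=C1O[C@:7]2(C(F)(F)F)[CH:8]=[CH:9][C@H:2]1[C:1](CO)=[CH:4]2`, with C2 and C7 as its bridgeheads, both drawn as stereocentres. Three bridges of two atoms join them: C1 and C4, C8 and C9, and the ring oxygen with the carbonyl carbon. C7 carries the ring oxygen, the trifluoromethyl group, C8 and C4. C2 carries its hydrogen, the carbonyl carbon, C9 and C1.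

Both levels are run on one set of geometries, from B3LYP-D3(BJ)/def2-SVP; all energies are electronic energies in the gas phase; reaction energies are differences between the separate, relaxed molecules of the two sides. From B3LYP-D3(BJ)/def2-SVP to B3LYP-D3(BJ)/def2-TZVP this step's reaction energy goes from -41.9 kcal/mol to -34.0 kcal/mol, a shift of +7.9 kcal/mol. Among the 389 steps counted for this class, the shift has a median of +7.0 kcal/mol, eight of ten from +6.3 kcal/mol to +8.0 kcal/mol; among those counted, this step lies inside that span. Given a further step of the class, the class's rule gives its reaction energy at B3LYP-D3(BJ)/def2-TZVP as the one at B3LYP-D3(BJ)/def2-SVP plus 7.0 kcal/mol, usually to within 1.0 kcal/mol, that span's farthest reach from its median; that margin is on the change of level alone. On this step: -41.9 kcal/mol plus 7.0 kcal/mol gives -34.9 kcal/mol, against -34.0 kcal/mol at B3LYP-D3(BJ)/def2-TZVP, a gap of 0.9 kcal/mol, inside the margin.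

How often such an estimate holds was counted on some computed cases of the class; for further cases it may hold less often.

B3LYP-D3(BJ)/def2-TZVP puts this step's reaction energy too high: on the same geometries ωB97M-V/def2-TZVP gives -43.9 kcal/mol.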